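The drawn reaction places an ethyl group and a methyl group on one reacting carbon and a single methyl group on another: `CC[C:8](C)=[N+:9]=[N-:5].C[CH:2]=[CH2:7]>>CC[C@:8]1(C)[N:9]=[N:5][C@@H:2](C)[CH2:7]1`. The step drawn here, read from left to right, is a 1,3-dipolar cycloaddition of a diazo compound to an alkene.

The diazo compound `CC[C:8](C)=[N+:9]=[N-:5]` has its diazo carbon, C8, bonded to the ethyl group, the methyl group and N9, and C8 carries no hydrogen. N9 is the central atom of the diazo unit and bears the formal positive charge. N5 is the terminal nitrogen, bears the formal negative charge and has no substituent. The alkene `[CH2:7]=[CH:2]C` is propene. Its carbon C2 bears the methyl group and one hydrogen, and C7 is its methylene end, with two hydrogens. Three groups therefore sit on the reacting carbons, all of them alkyl: two on C8 and one on C2. C7, N9 and N5 bear none. The ethyl group is bonded to C8 through its methylene carbon.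

Two bonds form in this step. C8-C7 is a new bond between the diazo carbon and the methylene end of the alkene, and N5-C2 is a new bond between the terminal nitrogen and the substituted alkene carbon. The pairing as drawn is crosswise: the carbon with two groups meets the carbon with none, and the nitrogen with none meets the carbon with one. C8-N9 drops to a single bond, and C7-C2 drops to a single bond. N9-N5 is drawn as a double bond on both sides of the arrow. No bond breaks in the drawing: every pair of atoms bonded on the left remains bonded on the right. The formal charges on N9 and N5 are absent from the product.

The product `CC[C@@:8]1(C)[CH2:7][C@H:2](C)[N:5]=[N:9]1` holds C8, N9, N5, C2 and C7 in one ring, with N9-N5 as its double bond and C7 as a methylene link between C8 and C2. C8 keeps its ethyl and methyl groups, and C2 keeps its methyl group and hydrogen. C8, C2 and C7 each have four single bonds in the product. C8 and C2 are stereocentres, and the drawn product specifies a configuration at each. At the saddle point the reacting atoms form a ring of five atoms.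

At B3LYP-D3(BJ)/def2-SVP in the gas phase: electronic energies, counted from the complex of the two partners; a bond's progress is the share made of its change in Wiberg bond order between the path's two ends. The barrier comes to 13.7 kcal/mol, the reaction energy to -32.5 kcal/mol. The saddle point has C8-C7 at 2.25 Å (bond order 0.34) and N5-C2 at 2.31 Å (bond order 0.28). At the saddle point the two forming bonds have come 31% of their way on the mean; its class, 657 steps computed alike, has a median of 34%, with eight of ten from 27% to 39%: this step lies inside that span. Cut in two at their median reaction energy, -23.3 kcal/mol, these steps part so: the more downhill half has its saddle points at a median of 32%, the other half at 37%: in this class the bonds have come less far at the saddle points of the more downhill steps; this step is of the more downhill half. Three classes computed alike, in the order of their median reaction energies, each with that median and with the median of how far the bonds have come at its saddle points: a 1,3-dipolar cycloaddition of a nitrile imine to an alkyne, 149 steps: -107.9 kcal/mol, 15%; this step's class, 657 steps: -23.3 kcal/mol, 34%; a [2+2] cycloreversion of a cyclobutanone to a ketene and an alkene, 32 steps: +22.7 kcal/mol, 52%. On a next step of this step's class allow for 7 points to either side of the class's median: eight of ten or more of its steps lie within that; less far the more downhill that next step is. For steps of this kind the more reliable ωB97M-V/def2-TZVP puts the reaction energy about 8 kcal/mol lower than B3LYP-D3(BJ)/def2-SVP does, which would make it about -40 kcal/mol for this step. At ωB97M-V/def2-TZVP the median reaction energy for this step's class would be about -31 kcal/mol in place of -23.3 kcal/mol.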